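`c1cc[c:9]([O:3]/[CH:2]=[N:7]/C2OCCO2)cc1`

C9-N7 has to be made and C9-O3 has to be broken: `c1cc[c:9]([O:3]/[CH:2]=[N:7]/C2OCCO2)cc1>>c1cc[c:9]([N:7](C2OCCO2)[CH:2]=[O:3])cc1`. As drawn, from left to right, this step is a Chapman rearrangement. The reactant is a phenyl formimidate. C9 is a carbon of an unsubstituted benzene ring, and the two ring carbons next to it each carry a hydrogen. C9 is bonded to O3, and O3 to C2, a carbon that bears one hydrogen and a double bond to N7. N7 carries a five-membered ring of three carbons and two oxygens, attached through the ring carbon that stands between the two oxygens; that carbon bears one hydrogen, and the other two ring carbons are methylene groups. C9 passes from O3 to N7, and both of these atoms are bonded to C2 in the reactant and in the product. O3-C2 rises to a double bond, and C2-N7 drops to a single bond. The product is a formamide: N7 bears the phenyl ring through C9, the five-membered ring and C2, and C2 keeps its hydrogen. All barriers rest on electronic energies from B3LYP-D3(BJ)/def2-SVP; each barrier stands above the reactant at its lowest located minimum; every structure stays as optimised in the gas phase; a solvent model changes the energy alone. For this step a barrier of 44.8 kcal/mol in the gas phase stands beside one of 43.7 kcal/mol in a conductor-like polarizable continuum model of toluene: a change of -1.1 kcal/mol. Taking the 151 counted steps of the class together, a median shift of -1.1 kcal/mol is found, and a span of -1.9 kcal/mol to -0.6 kcal/mol for eight of ten; this step belongs to those counted and lies within that span. When a further step of the class is taken up, the estimate of the barrier in the conductor-like model of toluene is the value in the gas phase less 1.1 kcal/mol; the margin on that is 0.8 kcal/mol, the farthest that the span runs from its median; the margin tells how well the one medium's barrier can stand in for the other's, nothing on the continuum model's accuracy; at 0.8 kcal/mol the margin is over half of the median's 1.1 kcal/mol: the rule says which way the barrier shifts rather than how far. Put to this step, the rule gives 44.8 kcal/mol less 1.1 kcal/mol, or 43.7 kcal/mol: to the tenth the barrier computed in the conductor-like model of toluene; without the 1.1 kcal/mol of the rule the gap is 1.1 kcal/mol.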